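`CS[C:6](=[S:1])[O:3][C@@:9]1(c2ccc(C#N)cc2)CC[CH2:4]1`

Bonds to account for, by label: H4-S1, H4-C4 and C9-O3, all in this drawing: `CS[C:6](=[S:1])[O:3][C@@:9]1(c2ccc(C#N)cc2)CC[CH2:4]1>>CS[C:6]([SH:1])=[O:3].N#Cc1ccc([C:9]2=[CH:4]CC2)cc1`. The step drawn here, read from left to right, is a Chugaev elimination.

Left side, one molecule: the xanthate ester `CS[C:6](=[S:1])[O:3][C:9]1(c2ccc(C#N)cc2)CC[CH2:4]1`. Its central carbon, C6, carries S1 as thione sulfur, a methylthio group, and O3, which links it to C9. The alkyl part of the ester is a cyclobutane, with four carbons in the ring. C9 is the ring carbon that holds O3 and also a phenyl ring, and that phenyl ring has a cyano group para to its link to C9. C4 is a ring methylene bonded directly to C9, and H4 is one of its two hydrogens.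

Right side, two separate molecules. One is `CS[C:6](=[O:3])[SH:1]`, a dithiocarbonate with a methylthio group on C6 and a thiol group made up of S1 and the former H4. The other is `N#Cc1ccc([C:9]2=[CH:4]CC2)cc1`, a cyclobutene with the cyanophenyl group on C9.

Now the changes, atom by atom. H4 passes from C4 to S1: H4-S1 forms and H4-C4 breaks. C9-O3 breaks, which splits the ester into the two product molecules. C4-C9 rises to a double bond, and that is the ring alkene. O3-C6 rises to a double bond as well, while C6-S1 drops to a single bond. At the transition state the reacting atoms form a ring of six: S1, C6, O3, C9, C4 and H4.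

All energies are electronic energies in the gas phase; one set of geometries, optimised at B3LYP-D3(BJ)/def2-SVP, serves both levels; each reaction energy is taken between the separate, relaxed molecules of the two sides. This step's reaction energy is 12.2 kcal/mol at B3LYP-D3(BJ)/def2-SVP and 11.7 kcal/mol at ωB97M-V/def2-TZVP: the reaction energy shifts by -0.5 kcal/mol. For this class (148 counted steps), the median shift is -2.2 kcal/mol, with eight of ten between -3.2 kcal/mol and -0.7 kcal/mol; this step, one of those counted, lies over that span. For a further step of this class, the class's rule gives its reaction energy at ωB97M-V/def2-TZVP as the one at B3LYP-D3(BJ)/def2-SVP less 2.2 kcal/mol; the margin is 1.5 kcal/mol (how far the span above reaches from its median); what the margin covers is the shift's spread among the counted steps, not the error of either level. This step by the rule: 12.2 kcal/mol less 2.2 kcal/mol comes to 10.0 kcal/mol; the calculation at ωB97M-V/def2-TZVP has 11.7 kcal/mol; the difference, 1.7 kcal/mol, is outside the margin.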